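What has to happen to the bonds in `OC[C:9]#[CH:1].C[S:5][OH:4]>>C[S@:5]([C:9](CO)=[CH2:1])=[O:4]`, and how does the step run?

Begin with the labels. Two bonds form, C9-S5 and C1-H4, and one breaks, O4-H4. The carbon pair C1-C9 is drawn as a triple bond on the left and as a double bond on the right, and O4-S5 goes from a single bond to a double bond. As drawn, from left to right, this step is a syn addition of a sulfenic acid to an alkyne over five centres, giving the vinyl sulfoxide. Partner A is `[CH:1]#[C:9]CO`, which bears C1 and C9, and partner B is `C[S:5][OH:4]`, which bears O4, S5 and H4.

Now look at what sits on the reacting atoms. C9 carries the hydroxymethyl group, and C1 is the alkyne end with one hydrogen of its own. S5 carries a methyl group and O4, and O4 carries H4. On the right, S5 is bonded to C9, to its methyl group and to O4, while H4 has moved to C1, which now has two hydrogens.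

That leaves several open questions. Do these bonds change in a single event or in separate ones? How far has each come at the transition state? Which partner gives up electrons? What does the climb cost, and where does the step end?

Take the geometry of the saddle point. The optimised structure has C1-H4 at 1.52 Å and C9-S5 at 2.33 Å and O4-H4 at 1.12 Å at the transition state. For scale, the ends of the path have an O4-H4 distance of 0.98 Å at the reactant end of the path, a C1-H4 distance of 1.10 Å at the product end of the path and a C9-S5 distance of 1.84 Å.

To say how far each bond has come, we need a measure: by bond order is meant the Wiberg bond order in the IAO basis, by charge the IAO charge, at B3LYP-D3(BJ)/def2-SVP. C1-H4 has made 31% of its change in bond order at the transition state, and O4-H4 has made 31% of its change in bond order. O4-H4 and C1-H4 are about equally far along at the transition state, and along the path O4-H4 and C1-H4 change together. For the bond to sulfur, C9-S5 has made 46% of its change in bond order at the transition state. On average the three forming and breaking bonds stand at 36% of their change in bond order, and the transition state is early. As for the question of separate events, along the path the bonds change in one stage.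

Which way does charge move? Partner B has given up 0.20 e of charge at the transition state, and partner A has taken up 0.20 e of charge at the transition state. Atom by atom, S5 carries 0.36 e on S5 at the reactant end of the path and 0.63 e on S5 at the transition state.

Now the energies. Unless something else is named, an energy here is an electronic energy at ωB97M-V/def2-TZVP on geometries from B3LYP-D3(BJ)/def2-SVP in the gas phase and a barrier is counted from the separated molecules. The step has to pass a barrier of 10.3 kcal/mol at ωB97M-V/def2-TZVP//B3LYP-D3(BJ)/def2-SVP in the gas phase, in electronic energy, above the separated molecules.

What does it cost to bend each partner into shape? The electronic distortion energy of partner A at B3LYP-D3(BJ)/def2-SVP in the gas phase, 19.0 kcal/mol, is larger than that of partner B, 13.8 kcal/mol. In the full balance, the 19.0 kcal/mol of electronic energy to distort partner A, the 13.8 kcal/mol of electronic energy to distort partner B and the electronic interaction energy of -29.0 kcal/mol between them add up to the barrier of 3.8 kcal/mol in electronic energy above the separated molecules at B3LYP-D3(BJ)/def2-SVP in the gas phase.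

And where does the step end? It closes with a -34.2 kcal/mol reaction energy at ωB97M-V/def2-TZVP//B3LYP-D3(BJ)/def2-SVP in the gas phase, in electronic energy, between the separate, relaxed molecules of the two sides.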